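The forecaster could see the two structures and the bonds that change, and it could see no number of the calculation. The step as drawn is `C[N+:2](=[CH2:9])[N-:3]C(=O)C(F)(F)F.C[C:4]#[C:1]C(F)(F)F>>C[N:2]1[CH2:9][C:4](C)=[C:1](C(F)(F)F)[N:3]1C(=O)C(F)(F)F`. As drawn, from left to right, this step is a 1,3-dipolar cycloaddition of an azomethine imine to an alkyne. Partner A is `[CH2:9]=[N+:2](C)[N-:3]C(=O)C(F)(F)F`, which bears N2, N3 and C9, and partner B is `C[C:4]#[C:1]C(F)(F)F`, which bears C1 and C4.

A chemist reads the drawing this way. In partner A, N2 carries a methyl group and a double bond to the methylene carbon C9, and the negatively charged N3 bears a trifluoroacetyl group. In partner B, C4 carries a methyl group and C1 a trifluoromethyl group. The product holds a five-membered ring. The two new bonds are C9-C4 and N3-C1. C9-N2 drops to a single bond, and the triple bond C4-C1 ends as a double bond.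

The forecaster mistook the unsubstituted methylene end C9 for the most nucleophilic end of partner A, which in an azomethine imine is the terminal nitrogen, here N3. It reasoned that the trifluoroacetyl group would pull the lone pair of N3 into the carbonyl, and that N3 would have to bond to C1, the carbon with the trifluoromethyl group. The forecaster expected both effects to delay N3-C1, so C9-C4 should be the shorter forming bond at the transition state. From its mistaken view of C9, the forecaster thought the electron-poor alkyne would suit the methylene end and help the barrier, while the trifluoroacetyl group should raise it by weakening the nitrogen end. It expected a cost for bending the alkyne and for the loss of delocalisation in partner A. From these costs the forecaster guessed a barrier above the pre-reaction complex. The forecaster reasoned that one bond fairly advanced and the other still long would put the transition state in the middle of the path.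

Now the computed path. The calculation locates a saddle point with a single imaginary frequency of 321i cm-1, and the path has a single stage.

Take the carbon-carbon bond, where the optimised structures have C9-C4 at 1.52 Å at the product end of the path and C9-C4 at 2.15 Å at the transition state. The forecast of 2.20 Å for C9-C4 proved 0.05 Å too long, which counts as a hit. The nitrogen-carbon bond comes out with N3-C1 at 1.43 Å at the product end of the path and N3-C1 at 2.36 Å at the transition state. As to the nitrogen end, the forecast of 2.50 Å for N3-C1 proved 0.14 Å too long, which counts as a hit.

Next comes the energy. Unless something else is named, an energy here is an electronic energy at ωB97M-V/def2-TZVP on geometries from B3LYP-D3(BJ)/def2-SVP in the gas phase and a barrier is counted from the complex of the two partners. Getting partner A into shape takes an electronic distortion energy of partner A of 14.0 kcal/mol at B3LYP-D3(BJ)/def2-SVP in the gas phase. Partner B pays an electronic distortion energy of partner B of 13.0 kcal/mol at B3LYP-D3(BJ)/def2-SVP in the gas phase. Set against these stands an electronic interaction energy of -16.2 kcal/mol between the two distorted partners at the transition state at B3LYP-D3(BJ)/def2-SVP in the gas phase. One figure for the climb is a barrier of 10.9 kcal/mol above the separated molecules, in electronic energy at B3LYP-D3(BJ)/def2-SVP in the gas phase. The climb from the complex comes to a barrier of 16.4 kcal/mol above the complex of the two partners, in electronic energy at ωB97M-V/def2-TZVP//B3LYP-D3(BJ)/def2-SVP in the gas phase. The blind forecast of 19.0 kcal/mol for the barrier in electronic energy above the complex of the two partners at ωB97M-V/def2-TZVP//B3LYP-D3(BJ)/def2-SVP in the gas phase proved 2.6 kcal/mol too high. The balance of the whole step is a reaction energy that comes to -50.5 kcal/mol between the minima at the two ends of the path, in electronic energy at ωB97M-V/def2-TZVP//B3LYP-D3(BJ)/def2-SVP in the gas phase.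

How far have the bonds come at the saddle point? Bond orders are Wiberg bond orders in the IAO basis and charges are IAO charges, at B3LYP-D3(BJ)/def2-SVP. C9-C4 stands at 33% of its change in bond order at the transition state, and N3-C1 stands at 22% of its change in bond order. The two old bonds show a bond order of 1.43 for C9-N2 and a bond order of 2.44 for C4-C1. The two forming bonds have made 28% of their change in bond order on average. The blind forecast that the transition state would be central does not hold: the transition state is early.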